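The bonds we have to make and break all stand in this drawing, `CCC/[C:8](C)=[S+:2]/[O-:5].C[C:1]#[C:3]Br>>CCC[C@@:8]1(C)[S:2][O:5][C:1](C)=[C:3]1Br`. Two bonds form, C8-C3 and O5-C1. Nothing is drawn as breaking outright. C8-S2 drops to a single bond, and C3-C1 drops to a double bond. C8 carries its methyl and propyl groups throughout, C3 its bromine, and C1 its methyl group. The formal charges on S2 and O5 are gone in the product. The ring of the product has five atoms: C8, S2, O5, C1 and C3.

As drawn, from left to right, this step is a 1,3-dipolar cycloaddition of a sulfine (a thiocarbonyl oxide) to an alkyne.

Now let us ask what stands between these two ends. How high is the saddle point? When a colleague asks us for the barrier of this step, which number do we quote? And how far does that number move as we go from one kind of energy to the next?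

Before we write anything on the board, we fix our convention: energies are given in electronic energy at ωB97M-V/def2-TZVP//B3LYP-D3(BJ)/def2-SVP in the gas phase, unless something else is named, and a barrier is counted from the separated molecules. For this saddle point, the calculation gives a barrier of 22.5 kcal/mol in electronic energy above the separated molecules at ωB97M-V/def2-TZVP//B3LYP-D3(BJ)/def2-SVP in the gas phase. That entry is our starting line.

Once the nuclei are allowed to vibrate, we write down a barrier of 23.3 kcal/mol in electronic energy with zero-point energy above the separated molecules at ωB97M-V/def2-TZVP//B3LYP-D3(BJ)/def2-SVP in the gas phase. The thermal terms bring us to a barrier of 22.8 kcal/mol in enthalpy above the separated molecules at ωB97M-V/def2-TZVP//B3LYP-D3(BJ)/def2-SVP in the gas phase. Our next line on the board is a barrier of 35.8 kcal/mol in free energy (harmonic, 1 atm) above the separated molecules at ωB97M-V/def2-TZVP//B3LYP-D3(BJ)/def2-SVP in the gas phase.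

And at the level of the geometries themselves, what does that step amount to? Going from electronic energy to free energy (harmonic, 1 atm) at B3LYP-D3(BJ)/def2-SVP in the gas phase raises the barrier, counted from the separated molecules, by 13.3 kcal/mol.

Now we change how the softest vibrations are handled, and the board takes a barrier of 36.2 kcal/mol in free energy (low modes after Grimme, 1 atm) above the separated molecules at ωB97M-V/def2-TZVP//B3LYP-D3(BJ)/def2-SVP in the gas phase.

One choice remains for us. The standard state of a free energy for dissolved species is the reference concentration at which each species is counted. With that reference and the harmonic treatment, we write a barrier of 33.9 kcal/mol in free energy (harmonic, 1 M) above the separated molecules at ωB97M-V/def2-TZVP//B3LYP-D3(BJ)/def2-SVP in the gas phase. With that reference and the Grimme treatment, the calculation arrives at a barrier of 34.4 kcal/mol in free energy (low modes after Grimme, 1 M) above the separated molecules at ωB97M-V/def2-TZVP//B3LYP-D3(BJ)/def2-SVP in the gas phase.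

Where does the step lead once the ring is closed? We write a reaction energy of -57.1 kcal/mol in electronic energy between the minima at the two ends of the path at B3LYP-D3(BJ)/def2-SVP in the gas phase. We add a reaction energy of -50.3 kcal/mol in electronic energy between the minima at the two ends of the path at ωB97M-V/def2-TZVP//B3LYP-D3(BJ)/def2-SVP in the gas phase.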